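`C1CC1[C:8]#[N+:9][O-:7].C1[CH:6]=[CH:5]1`

Student: How high is the barrier of this cycloaddition, and how does the number depend on the level at which it is evaluated?

Tutor: Begin with the ring in which the bonds change. At the saddle point the reacting atoms form a ring of five atoms: O7, N9 and C8 from `[O-][N+]#CC1CC1`, C6 and C5 from `C1=CC1`. With labels the whole step is `C1CC1[C:8]#[N+:9][O-:7].C1[CH:6]=[CH:5]1>>C1CC1[C:8]1=[N:9][O:7][C@H:5]2C[C@@H:6]12`. Read the two partners as drawn. In `C1CC1[C:8]#[N+:9][O-:7]` the carbon C8 carries a cyclopropyl group and is joined to N9 by a triple bond, while N9 bears a formal positive charge and O7 a formal negative one. In `C1[CH:6]=[CH:5]1` the atoms C6 and C5 share the double bond of a three-membered ring. Two bonds form in this step: C8-C6 forms and O7-C5 forms. C8-N9 drops to a double bond, and C6-C5 drops to a single bond. The product `C1CC1C1=NO[C@H]2C[C@@H]12` is neutral, and both cyclopropane rings are still in it.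

The saddle point and the minima on both sides were optimised at B3LYP-D3(BJ)/def2-SVP in the gas phase. All other levels are single points on those geometries. Two questions are open. How high is the barrier at the level of the geometries? What does each other level make of the same saddle point and minima?

Before any energy, the convention: energies are given in electronic energy at B3LYP-D3(BJ)/def2-SVP in the gas phase, unless something else is named, and a barrier is counted from the separated molecules. The optimisation level itself yields a 5.6 kcal/mol barrier in electronic energy above the separated molecules at B3LYP-D3(BJ)/def2-SVP in the gas phase. Keeping the name of the method and changing the basis set, one finds a 4.6 kcal/mol barrier in electronic energy above the separated molecules at B3LYP-D3(BJ)/6-31G(d)//B3LYP-D3(BJ)/def2-SVP in the gas phase. The next basis set in the series leads to a 7.8 kcal/mol barrier in electronic energy above the separated molecules at B3LYP-D3(BJ)/def2-TZVP//B3LYP-D3(BJ)/def2-SVP in the gas phase. Turning to the next method, on the same geometries, the calculation has a 5.7 kcal/mol barrier in electronic energy above the separated molecules at PBE0-D3(BJ)/def2-SVP//B3LYP-D3(BJ)/def2-SVP in the gas phase. The remaining level assigns a 9.4 kcal/mol barrier in electronic energy above the separated molecules at ωB97M-V/def2-TZVP//B3LYP-D3(BJ)/def2-SVP in the gas phase.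

The reaction energy is a separate matter. For the optimisation level it is a -69.0 kcal/mol reaction energy in electronic energy between the separate, relaxed molecules of the two sides at B3LYP-D3(BJ)/def2-SVP in the gas phase. Then come a -72.6 kcal/mol reaction energy in electronic energy between the separate, relaxed molecules of the two sides at B3LYP-D3(BJ)/6-31G(d)//B3LYP-D3(BJ)/def2-SVP in the gas phase and a -64.7 kcal/mol reaction energy in electronic energy between the separate, relaxed molecules of the two sides at B3LYP-D3(BJ)/def2-TZVP//B3LYP-D3(BJ)/def2-SVP in the gas phase. The two remaining levels have a -76.1 kcal/mol reaction energy in electronic energy between the separate, relaxed molecules of the two sides at PBE0-D3(BJ)/def2-SVP//B3LYP-D3(BJ)/def2-SVP in the gas phase and a -75.1 kcal/mol reaction energy in electronic energy between the separate, relaxed molecules of the two sides at ωB97M-V/def2-TZVP//B3LYP-D3(BJ)/def2-SVP in the gas phase.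

Now the shifts of the barrier, in the same order of levels. Set against B3LYP-D3(BJ)/def2-SVP, B3LYP-D3(BJ)/6-31G(d)//B3LYP-D3(BJ)/def2-SVP moves the barrier, counted from the separated molecules, by 1.0 kcal/mol, which counts as about the same, both in electronic energy in the gas phase. Set against B3LYP-D3(BJ)/def2-SVP, B3LYP-D3(BJ)/def2-TZVP//B3LYP-D3(BJ)/def2-SVP raises the barrier, counted from the separated molecules, by 2.2 kcal/mol, both in electronic energy in the gas phase. Set against B3LYP-D3(BJ)/def2-SVP, PBE0-D3(BJ)/def2-SVP//B3LYP-D3(BJ)/def2-SVP moves the barrier, counted from the separated molecules, by 0.1 kcal/mol, which counts as about the same, both in electronic energy in the gas phase. Set against B3LYP-D3(BJ)/def2-SVP, ωB97M-V/def2-TZVP//B3LYP-D3(BJ)/def2-SVP raises the barrier, counted from the separated molecules, by 3.8 kcal/mol, both in electronic energy in the gas phase.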